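`Br[c:9]1[cH:2][cH:1]o[cH:7]1.O=C1C=C(Br)C(=O)[CH:3]=[CH:4]1`

Two bonds have to be made, C1-C4 and C7-C3, and no pair of bonded atoms comes apart in the step `Br[c:9]1[cH:2][cH:1]o[cH:7]1.O=C1C=C(Br)C(=O)[CH:3]=[CH:4]1>>O=C1C=C(Br)C(=O)[C@H:3]2[C@H:7]3O[C@H:1]([CH:2]=[C:9]3Br)[C@@H:4]12`. C1 and C7 are the two carbons bonded to oxygen in the five-membered ring, and C9, next to C7, carries bromine. C3 and C4 are the two carbons of the bromine-free alkene of the six-membered ring; the other alkene of that ring, the one with bromine, stays as drawn. C1-C2 drops to a single bond. C9-C7 drops to a single bond. C4-C3 drops to a single bond. C2-C9 rises to a double bond. The ring oxygen ends up as a bridge between C1 and C7. The step drawn here, read from left to right, is a Diels-Alder reaction.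

At the saddle point the reacting atoms form a ring of six atoms, and the arrangement is exo. That saddle point and the minima on both sides were optimised at B3LYP-D3(BJ)/def2-SVP; every other level is a single point on those geometries. How high is the barrier at each level, and how far does the number differ from one level to another? Here the level is B3LYP-D3(BJ)/def2-SVP in the gas phase, energies are told in electronic energy and a barrier is measured from the separated molecules, save where something else is named.

The geometry's own level gives a barrier of 11.4 kcal/mol at B3LYP-D3(BJ)/def2-SVP in the gas phase, in electronic energy, above the separated molecules. The first single point yields a barrier of 21.5 kcal/mol at B3LYP/def2-SVP//B3LYP-D3(BJ)/def2-SVP in the gas phase, in electronic energy, above the separated molecules. The second single point yields a barrier of 14.1 kcal/mol at ωB97M-V/def2-TZVP//B3LYP-D3(BJ)/def2-SVP in the gas phase, in electronic energy, above the separated molecules.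

Now the two sides of the step. Formation of `O=C1C(Br)=CC(=O)[C@H]2[C@@H]1[C@H]1O[C@@H]2C=C1Br` comes with a reaction energy of -9.2 kcal/mol at B3LYP-D3(BJ)/def2-SVP in the gas phase, in electronic energy, between the separate, relaxed molecules of the two sides. The first single point yields a reaction energy of 0.0 kcal/mol at B3LYP/def2-SVP//B3LYP-D3(BJ)/def2-SVP in the gas phase, in electronic energy, between the separate, relaxed molecules of the two sides. The second yields a reaction energy of -14.3 kcal/mol at ωB97M-V/def2-TZVP//B3LYP-D3(BJ)/def2-SVP in the gas phase, in electronic energy, between the separate, relaxed molecules of the two sides.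

What are the shifts in the barrier against the geometry's own level? At B3LYP-D3(BJ)/def2-SVP, in electronic energy, the D3(BJ) dispersion term lowers the barrier, counted from the separated molecules, by 10.1 kcal/mol. Set against B3LYP-D3(BJ)/def2-SVP, ωB97M-V/def2-TZVP//B3LYP-D3(BJ)/def2-SVP raises the barrier, counted from the separated molecules, by 2.7 kcal/mol; both barriers are in electronic energy in the gas phase.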